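The bonds to be made and broken in `CC(=O)Oc1cc[c:6]([O:2][C:8](C)=[S:7])cc1>>CC(=O)Oc1cc[c:6]([S:7][C:8](C)=[O:2])cc1` are C6-S7, which forms, and C6-O2, which breaks. The step drawn here, read from left to right, is a 1,3 shift of an aryl group from oxygen to sulfur in O-aryl thiono compounds. C6 is a ring carbon, and the ring stays whole on both sides of the arrow. On the left, C6 bears O2, and O2 is joined to C8, which carries S7 as a double bond. On the right, C6 bears S7, and S7 is joined to C8, which carries O2 as a double bond. O2-C8 therefore rises to a double bond, and C8-S7 drops to a single bond. The methyl group on C8 and the ester group on the ring are drawn alike on both sides, and no atom joins or leaves, so the two structures are isomers.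

The saddle point and the minima on both sides were optimised at B3LYP-D3(BJ)/def2-SVP in the gas phase, and each of the other levels is a single point on those geometries. How high is the saddle point above the reactant minimum? How far does that number differ from level to level? And what separates the two minima at each level?

Unless something else is named, an energy here is an electronic energy at B3LYP-D3(BJ)/def2-SVP in the gas phase and a barrier is counted from the minimum at the reactant end of the path. Two of the single points share the first part of their name with the geometry's own level. For the first of these, going from B3LYP-D3(BJ)/def2-SVP to B3LYP/6-31G(d)//B3LYP-D3(BJ)/def2-SVP, in electronic energy in the gas phase, moves the barrier, counted from the minimum at the reactant end of the path, by 0.0 kcal/mol: the two values count as about the same. For the second, going from B3LYP-D3(BJ)/def2-SVP to B3LYP/def2-SVP//B3LYP-D3(BJ)/def2-SVP, in electronic energy in the gas phase, moves the barrier, counted from the minimum at the reactant end of the path, by 0.4 kcal/mol: the two values count as about the same. The next level has another name and the basis set of the first of that pair: going from B3LYP-D3(BJ)/def2-SVP to M06-2X/6-31G(d)//B3LYP-D3(BJ)/def2-SVP, in electronic energy in the gas phase, raises the barrier, counted from the minimum at the reactant end of the path, by 6.1 kcal/mol. The two levels that remain share one basis set. For the first of them, going from B3LYP-D3(BJ)/def2-SVP to PBE0-D3(BJ)/def2-TZVP//B3LYP-D3(BJ)/def2-SVP, in electronic energy in the gas phase, moves the barrier, counted from the minimum at the reactant end of the path, by 0.9 kcal/mol: the two values count as about the same. For the last, going from B3LYP-D3(BJ)/def2-SVP to ωB97X-D/def2-TZVP//B3LYP-D3(BJ)/def2-SVP, in electronic energy in the gas phase, raises the barrier, counted from the minimum at the reactant end of the path, by 2.6 kcal/mol.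

The barriers themselves come next, in the same order, opening with the geometry's own level: keeping the structures of the saddle point and of the minima on both sides as B3LYP-D3(BJ)/def2-SVP gave them, the barrier in electronic energy above the minimum at the reactant end of the path in the gas phase is 42.5 kcal/mol at B3LYP-D3(BJ)/def2-SVP, 42.5 kcal/mol at B3LYP/6-31G(d), 42.9 kcal/mol at B3LYP/def2-SVP, 48.6 kcal/mol at M06-2X/6-31G(d), 41.6 kcal/mol at PBE0-D3(BJ)/def2-TZVP and 45.1 kcal/mol at ωB97X-D/def2-TZVP.

The two ends of the path remain, `CC(=O)Oc1ccc(OC(C)=S)cc1` and `CC(=O)Oc1ccc(SC(C)=O)cc1`. Between them the calculation finds a reaction energy of -11.4 kcal/mol at B3LYP-D3(BJ)/def2-SVP in the gas phase, in electronic energy, between the minima at the two ends of the path. The first single point has a reaction energy of -10.1 kcal/mol at B3LYP/6-31G(d)//B3LYP-D3(BJ)/def2-SVP in the gas phase, in electronic energy, between the minima at the two ends of the path. The second has a reaction energy of -11.0 kcal/mol at B3LYP/def2-SVP//B3LYP-D3(BJ)/def2-SVP in the gas phase, in electronic energy, between the minima at the two ends of the path. The third brings a reaction energy of -8.6 kcal/mol at M06-2X/6-31G(d)//B3LYP-D3(BJ)/def2-SVP in the gas phase, in electronic energy, between the minima at the two ends of the path. The fourth stands at a reaction energy of -13.3 kcal/mol at PBE0-D3(BJ)/def2-TZVP//B3LYP-D3(BJ)/def2-SVP in the gas phase, in electronic energy, between the minima at the two ends of the path. The series closes with a reaction energy of -12.4 kcal/mol at ωB97X-D/def2-TZVP//B3LYP-D3(BJ)/def2-SVP in the gas phase, in electronic energy, between the minima at the two ends of the path.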